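The dipole `C1C[N+:4]([O-:6])=[CH:8]C1` is a ring of five atoms: N4 carries a formal positive charge and is double-bonded to C8, O6 sits on N4 with a formal negative charge, and C8 bears one hydrogen and a methylene carbon of the ring. The alkene `CO/[CH:9]=[CH:3]/C` has a methoxy group on C9 and a methyl group on C3, drawn trans across the double bond. The two ends of the dipole, O6 and C8, each take one alkene carbon, and two pairings exist. One joins C8 to C9 and O6 to C3, which puts the methyl-bearing carbon at oxygen. The other joins C8 to C3 and O6 to C9, which puts the methyl-bearing carbon at carbon. In both pairings C8-N4 and C9-C3 each drop to a single bond, and the reacting atoms form a ring of five atoms at the transition state. Within a pairing the same bonds form, and the two paths go by the names exo and endo, with the methyl group as the reference group. The exo and endo paths with the methyl-bearing carbon at oxygen lead to `CO[C@H]1[C@H]2CCCN2O[C@@H]1C` and `CO[C@@H]1[C@@H](C)ON2CCC[C@@H]12`. The exo and endo paths with the methyl-bearing carbon at carbon lead to `CO[C@H]1ON2CCC[C@H]2[C@@H]1C` and `CO[C@H]1ON2CCC[C@@H]2[C@@H]1C`.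

How far have the new bonds come at each transition state? How high is each barrier, counted from the same separated molecules? Do the two pairings differ, and do exo and endo differ within a pairing? For the progress of each new bond, bond orders are Wiberg bond orders in the IAO basis, at B3LYP-D3(BJ)/def2-SVP.

Start with the pairing of C8 with C9. The optimised exo structure has lengths of 2.14 Å for C8-C9 and 2.08 Å for O6-C3 at the transition state of the exo methyl-bearing carbon at oxygen path. Here, C8-C9 stands at 43% of its change in bond order, and O6-C3 stands at 38% of its change in bond order. The endo structure of this pairing shows lengths of 2.09 Å for C8-C9 and 2.05 Å for O6-C3 at the transition state of the endo methyl-bearing carbon at oxygen path. In it, C8-C9 stands at 47% of its change in bond order, and O6-C3 stands at 42% of its change in bond order. The pairing of C8 with C3 carries the same two names. Its exo structure has lengths of 2.13 Å for C8-C3 and 2.15 Å for O6-C9 at the transition state of the exo methyl-bearing carbon at carbon path. Here, C8-C3 stands at 43% of its change in bond order, and O6-C9 stands at 33% of its change in bond order. Its endo structure shows lengths of 2.11 Å for C8-C3 and 2.13 Å for O6-C9 at the transition state of the endo methyl-bearing carbon at carbon path. In it, C8-C3 stands at 44% of its change in bond order, and O6-C9 stands at 33% of its change in bond order.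

Now the energies. Unless the sentence names something else, read every energy as electronic energy at ωB97M-V/def2-TZVP on geometries from B3LYP-D3(BJ)/def2-SVP in the gas phase and every barrier as measured from the separated molecules. In the calculation, in rising order of the barrier in electronic energy above the separated molecules at ωB97M-V/def2-TZVP//B3LYP-D3(BJ)/def2-SVP in the gas phase: the endo methyl-bearing carbon at carbon path, 12.5 kcal/mol, and the exo methyl-bearing carbon at carbon path, 12.5 kcal/mol, about the same; the exo methyl-bearing carbon at oxygen path, 15.0 kcal/mol; the endo methyl-bearing carbon at oxygen path, 19.7 kcal/mol. Set beside each other within one pairing, the barrier in electronic energy above the separated molecules at ωB97M-V/def2-TZVP//B3LYP-D3(BJ)/def2-SVP in the gas phase of the exo methyl-bearing carbon at carbon path and that of the endo methyl-bearing carbon at carbon path lie 0.0 kcal/mol apart, which counts as about the same. On this pair, the exo methyl-bearing carbon at carbon path and the endo methyl-bearing carbon at carbon path lie too close to name a winner.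

How wide are the gaps across the pairings? The series has a range of 7.2 kcal/mol between the lowest and the highest value of the barrier in electronic energy above the separated molecules at ωB97M-V/def2-TZVP//B3LYP-D3(BJ)/def2-SVP in the gas phase in the series. Between the two exo paths, the barrier in electronic energy above the separated molecules at ωB97M-V/def2-TZVP//B3LYP-D3(BJ)/def2-SVP in the gas phase of the exo methyl-bearing carbon at oxygen path lies 2.5 kcal/mol above that of the exo methyl-bearing carbon at carbon path. Across both pairing and name, the barrier in electronic energy above the separated molecules at ωB97M-V/def2-TZVP//B3LYP-D3(BJ)/def2-SVP in the gas phase of the endo methyl-bearing carbon at oxygen path lies 7.2 kcal/mol above that of the exo methyl-bearing carbon at carbon path. Beside these barriers stand a 9.9 kcal/mol barrier in electronic energy above the separated molecules at B3LYP-D3(BJ)/def2-SVP in the gas phase on the exo methyl-bearing carbon at oxygen path and a 14.7 kcal/mol barrier in electronic energy above the separated molecules at B3LYP-D3(BJ)/def2-SVP in the gas phase on the endo methyl-bearing carbon at oxygen path. The pairing of C8 with C3 comes to a 7.1 kcal/mol barrier in electronic energy above the separated molecules at B3LYP-D3(BJ)/def2-SVP in the gas phase on the exo methyl-bearing carbon at carbon path and a 7.8 kcal/mol barrier in electronic energy above the separated molecules at B3LYP-D3(BJ)/def2-SVP in the gas phase on the endo methyl-bearing carbon at carbon path.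

Where on its path does each transition state stand? For the pairing of C8 with C9, the transition state of the exo methyl-bearing carbon at oxygen path is central, and the transition state of the endo methyl-bearing carbon at oxygen path is central. For the pairing of C8 with C3, the transition state of the exo methyl-bearing carbon at carbon path is early, and the transition state of the endo methyl-bearing carbon at carbon path is early.

Now the reaction energies. In the calculation, in rising order of the reaction energy in electronic energy between the separate, relaxed molecules of the two sides at ωB97M-V/def2-TZVP//B3LYP-D3(BJ)/def2-SVP in the gas phase: the exo methyl-bearing carbon at carbon path, -37.6 kcal/mol; the endo methyl-bearing carbon at carbon path, -36.3 kcal/mol; the exo methyl-bearing carbon at oxygen path, -31.0 kcal/mol, and the endo methyl-bearing carbon at oxygen path, -30.7 kcal/mol, about the same. Does the reaction energy go along with the barrier here? Among the four paths, in every pair that differs in both, the lower barrier in electronic energy above the separated molecules at ωB97M-V/def2-TZVP//B3LYP-D3(BJ)/def2-SVP in the gas phase goes with the lower reaction energy between the separate, relaxed molecules of the two sides; in one further pair the barrier differs though the reaction energy does not.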